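`[CH2:9]=[N+:1]=[N-:7].CC(C)(C)/[CH:8]=[CH:6]/[N+](=O)[O-]>>CC(C)(C)[C@@H:8]1[N:7]=[N:1][CH2:9][C@H:6]1[N+](=O)[O-]`

`[CH2:9]=[N+:1]=[N-:7].O=[N+]([O-])/[CH:6]=[CH:8]/C1CC1>>O=[N+]([O-])[C@H:6]1[CH2:9][N:1]=[N:7][C@@H:8]1C1CC1`

Each of the two reactions drawn here, read from left to right, is a 1,3-dipolar cycloaddition of a diazo compound to an alkene.

The single change between the two structures is the group on C8: the tert-butyl member carries a tert-butyl group there, a quaternary carbon bearing three methyl groups, and the cyclopropyl member carries a cyclopropyl group, a three-membered carbon ring joined through one of its carbons. One partner in both members is diazomethane, with its carbon C9, central nitrogen N1 and terminal nitrogen N7. The other is a nitroalkene: C6 bears the nitro group, C8 bears the varied group, and each of these alkene carbons has one hydrogen. The two substituents stand trans across the C6-C8 double bond. Two bonds form, the same in both reactions: C9-C6 and N7-C8. The varied group thus stands directly on an atom of a forming bond. C9-N1 drops to a single bond, and C6-C8 drops to a single bond; no bond breaks outright. Each product is a five-membered ring of C6, C9, N1, N7 and C8, in which N1 and N7 are joined by a double bond. In that ring C9 is a methylene group, C6 has the nitro group and C8 has the varied group; C6 and C8 are both stereocentres as drawn.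

Both members' barriers are counted from the separated molecules; both kinds of energy are asked on one set of geometries, optimised at B3LYP-D3(BJ)/def2-SVP, with the harmonic frequencies from there; the numbers compared are barriers at B3LYP-D3(BJ)/def2-SVP in the gas phase; two barriers that lie 1.0 kcal/mol or less apart count as too close to call; a zero-point-corrected energy holds the electronic energy and the zero-point energy of the harmonic vibrations.

In electronic energy the barrier is 9.5 kcal/mol for the tert-butyl member and 10.7 kcal/mol for the cyclopropyl member; between the two lies a gap of 1.2 kcal/mol, the tert-butyl member being the lower.

In the zero-point-corrected energy one finds a barrier of 11.6 kcal/mol for the tert-butyl member and of 12.7 kcal/mol for the cyclopropyl member: the tert-butyl member has the lower one, by 1.1 kcal/mol.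

The tert-butyl member's barrier moves by +2.1 kcal/mol from electronic energy to the zero-point-corrected energy, the cyclopropyl member's by +2.0 kcal/mol: the gap (the cyclopropyl member's barrier less the tert-butyl member's) goes from +1.2 kcal/mol to +1.1 kcal/mol and so moves by 0.1 kcal/mol.

Among 122 counted pairs that 139 reactions of the class form, a barrier's move has a median size of 1.9 kcal/mol, a gap's move one of 0.2 kcal/mol, and eight of ten gaps move by no more than 0.3 kcal/mol; 102 of the pairs have a gap that is called in electronic energy: in the zero-point-corrected energy the order is kept in 102 of these, turned round in none and too close to call in none; the count holds this pair too.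

When a further pair of the class is taken up, carry the gap over from electronic energy to the zero-point-corrected energy unchanged and allow 0.3 kcal/mol, which covers eight cases of ten; the barriers themselves move at least twice as far: 1.9 kcal/mol in the median against 0.2 kcal/mol; how true the harmonic treatment is lies outside these numbers.

The gap of this pair moves by 0.1 kcal/mol, which lies within the 0.3 kcal/mol of eight in ten; the pair's order holds: the tert-butyl member has the lower barrier in electronic energy and in the zero-point-corrected energy.

How often such an estimate holds was counted on some computed cases of the class; for further cases it may hold less often.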